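Which bonds have to be made and broken in `C[C:1](=[O:8])[O:4][C@H:5](C(F)(F)F)[CH3:2]>>C[C:1]([OH:8])=[O:4].FC(F)(F)[CH:5]=[CH2:2]`?

The step drawn here, read from left to right, is an ester pyrolysis (syn elimination of an acid from a carboxylic or carbonic ester).

Read from the labels, one bond forms and two break. H2-O8 forms. H2-C2 breaks, and C5-O4 breaks. Three other bonds change their order between the two sides of the arrow: C2-C5 rises to a double bond, O4-C1 rises to a double bond, and C1-O8 drops to a single bond.

What is the molecule on the left? The single reactant is `C[C:1](=[O:8])[O:4][C@@H:5]([CH3:2])C(F)(F)F`, an ester of acetic acid. C1 is the carbon of the ester group, with a methyl group on it, a double bond to O8 and a single bond to O4. O4 links C1 to C5 on the alcohol side of the ester.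

What does C5 carry? It has four different neighbours: O4, C2, one hydrogen and a trifluoromethyl group. C5 is therefore a stereocentre in the reactant, with its configuration drawn. C2 is a methyl carbon, and H2 is one of its three hydrogens. The three fluorine atoms stand on the carbon next to C5, one bond away from the reacting atoms.

What comes out on the right? There are two molecules. The first is acetic acid, `C[C:1](=[O:4])[OH:8]`. The former H2 now stands on O8, O8 is singly bonded to C1, and O4 is doubly bonded to C1. The second is the alkene `[CH2:2]=[CH:5]C(F)(F)F`. Its C2 is a methylene end that keeps the two remaining hydrogens, and its C5 keeps its hydrogen and the trifluoromethyl group. C5 is no longer a stereocentre, because it now has a double bond to C2.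

Which atoms take part, and which stay as spectators? The methyl group on C1 and the trifluoromethyl group on C5 come through with their own bonds unchanged. The hydrogen moves from a carbon of the alcohol side to the oxygen O8 of the ester group. At the saddle point the reacting atoms H2, O8, C1, O4, C5 and C2 form a ring of six atoms.

Counted from the minimum at the reactant end of the path, the energies are electronic, at B3LYP-D3(BJ)/def2-SVP in the gas phase; how far a bond has come is measured by the share made of its change in Wiberg bond order from end to end of the path. This step's barrier is 46.5 kcal/mol and its reaction energy +13.9 kcal/mol. At the saddle point H2-O8 measures 1.25 Å (bond order 0.41), H2-C2 measures 1.37 Å (bond order 0.42) and C5-O4 measures 1.94 Å (bond order 0.40).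

There the three forming and breaking bonds have come 54% of their way on the mean; in its class, 208 steps computed alike, the median is 53% and eight of ten lie between 50% and 55%: this step lies at the upper edge of that span, within a point of its end. Up to a reaction energy of +8.8 kcal/mol, their median, these steps make up the less uphill half, with saddle points at a median of 52%; the other half at 53%: within a point of each other: in this class the two halves do not part; this step is of the more uphill half. Three classes, computed alike and ordered by their median reaction energies, each with that median and, behind it, the median of how far the bonds have come at its saddle points: 32 steps of the kind a 1,3-dipolar cycloaddition of a nitrile ylide to a nitrile: -57.0 kcal/mol, 23%; 617 steps of the kind a hetero-Diels-Alder reaction of a diene with a heterodienophile: -15.4 kcal/mol, 43%; this step's own class, 208 steps: +8.8 kcal/mol, 53%. Eight of ten or more of the steps of this step's class keep within 3 points of its median; allow for as much on a next step of the class.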